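The bonds to make in `c1ccc([N+:7](=[CH2:6])[O-:3])cc1.FC(F)(F)C[C:4]#[CH:9]>>FC(F)(F)C[C:4]1=[CH:9][CH2:6][N:7](c2ccccc2)[O:3]1` are C6-C9 and O3-C4. Both are new, and nothing breaks outright as drawn. C6-N7 drops to a single bond. C9-C4 is drawn triple on the left and double on the right. I read the atoms next. C6 is the methylene end, double-bonded to N7. N7 carries the phenyl ring and a formal plus charge, and O3 carries a formal minus charge. C9 is the terminal alkyne carbon, with one hydrogen. C4 carries the side chain that ends in the trifluoromethyl group. C6 joins C9, O3 joins C4, and the formal charges are gone. The product has a ring of five atoms: O3, C4, C9, C6 and N7. As drawn, from left to right, this step is a 1,3-dipolar cycloaddition of a nitrone to an alkyne.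

Now I need the height of the saddle point. What kind of energy do I quote? From which starting point do I count? Does the number stay put when I change either? I settle the convention: energies are given in electronic energy at ωB97M-V/def2-TZVP//B3LYP-D3(BJ)/def2-SVP in the gas phase and a barrier is counted from the separated molecules, unless something else is named. On that footing the calculation gives a barrier that comes to 8.0 kcal/mol in electronic energy above the separated molecules at ωB97M-V/def2-TZVP//B3LYP-D3(BJ)/def2-SVP in the gas phase.

I go through the kinds of energy one at a time. Zero-point energy is the vibrational energy a molecule keeps even in its lowest vibrational state. Its inclusion brings a barrier that comes to 8.9 kcal/mol in electronic energy with zero-point energy above the separated molecules at ωB97M-V/def2-TZVP//B3LYP-D3(BJ)/def2-SVP in the gas phase. Next on my list stands a barrier that comes to 8.7 kcal/mol in enthalpy above the separated molecules at ωB97M-V/def2-TZVP//B3LYP-D3(BJ)/def2-SVP in the gas phase. Then comes a barrier that comes to 21.1 kcal/mol in free energy (harmonic, 1 atm) above the separated molecules at ωB97M-V/def2-TZVP//B3LYP-D3(BJ)/def2-SVP in the gas phase. I switch the treatment of the low modes and reach a barrier that comes to 22.5 kcal/mol in free energy (low modes after Grimme, 1 atm) above the separated molecules at ωB97M-V/def2-TZVP//B3LYP-D3(BJ)/def2-SVP in the gas phase. I move the standard state and write down a barrier that comes to 19.2 kcal/mol in free energy (harmonic, 1 M) above the separated molecules at ωB97M-V/def2-TZVP//B3LYP-D3(BJ)/def2-SVP in the gas phase. The other treatment of the low modes, in that same standard state, leaves me with a barrier that comes to 20.6 kcal/mol in free energy (low modes after Grimme, 1 M) above the separated molecules at ωB97M-V/def2-TZVP//B3LYP-D3(BJ)/def2-SVP in the gas phase.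

Now I move the zero. The two partners can also sit together as a complex, and that minimum is a starting point of its own. Counting from it, I get a barrier that comes to 15.1 kcal/mol in electronic energy above the complex of the two partners at ωB97M-V/def2-TZVP//B3LYP-D3(BJ)/def2-SVP in the gas phase. I take one free-energy value from the same start and note a barrier that comes to 17.1 kcal/mol in free energy (harmonic, 1 M) above the complex of the two partners at ωB97M-V/def2-TZVP//B3LYP-D3(BJ)/def2-SVP in the gas phase. Counted from the complex of the two partners the barrier in electronic energy at B3LYP-D3(BJ)/def2-SVP in the gas phase is 9.9 kcal/mol higher than counted from the separated molecules. One caution: in a basis of this size each partner borrows the other's basis functions once the two are close, which lowers the complex and the transition state by a few kcal/mol against the separated molecules (basis-set superposition).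

Last, I follow the step to its end. The step has a reaction energy that comes to -46.4 kcal/mol in electronic energy between the minima at the two ends of the path at B3LYP-D3(BJ)/def2-SVP in the gas phase. It has a reaction energy that comes to -47.8 kcal/mol in electronic energy between the minima at the two ends of the path at ωB97M-V/def2-TZVP//B3LYP-D3(BJ)/def2-SVP in the gas phase.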